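Four bonds have to change in `C[C@H:9]1[O:3][CH:4]=[C:1]1c1ccco1>>C/[CH:9]=[C:1](\c1ccco1)[CH:4]=[O:3]`. O3-C9 breaks. O3-C4 rises to a double bond, C1-C9 rises to a double bond, and C4-C1 drops to a single bond. No new connection appears between atoms that stand apart in the reactant, so this is a ring opening and nothing else.

The reactant holds a four-membered ring of one oxygen and three carbons. Reading round it, O3 is joined to C9 and C4; C4 carries one hydrogen and is double-bonded to C1; C1 carries a furan ring, attached through the furan carbon next to the furan oxygen; and C9 carries a methyl group and one hydrogen and is joined to C1 and O3. C9 is the one stereocentre of the reactant.

The product is an open chain in which C9, C1 and C4 stay linked in that order. C9 keeps its methyl group and its hydrogen, C1 keeps the furan ring, and C4 keeps its hydrogen. O3 now has C4 as its one neighbour, and C4 is the carbon of an aldehyde group. C9 is a stereocentre no longer. As drawn, the methyl group on C9 and the furan ring on C1 stand on the same side of the double bond between these two atoms, with C4 opposite the methyl group. Counted in electron pairs, the drawing relocates two: the pair between O3 and C9 ends up between C1 and C9, and the second pair between C4 and C1 ends up between C4 and O3.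

Energies are electronic, at B3LYP-D3(BJ)/def2-SVP; the barrier is counted from the minimum at the reactant end of the path; each number in a solvent rests on single points at the gas-phase geometries and is set against the gas phase; 0.5 kcal/mol or less counts as about the same. The calculation gives this ring opening a barrier of 23.0 kcal/mol in the gas phase. In the conductor-like model acetonitrile lowers the barrier by 1.5 kcal/mol and toluene lowers it by 0.8 kcal/mol. In SMD acetonitrile lowers the barrier by 1.3 kcal/mol and toluene lowers it by 0.6 kcal/mol. The conductor-like model and SMD lie within 0.5 kcal/mol of each other in the barrier, for each solvent. The charges are IAO charges. The labelled atoms are the ring oxygen O3, C4 with its hydrogen, C1 with the furan ring and C9 with the methyl group; at them O3-C9 breaks, O3-C4 and C1-C9 rise to double bonds, and C4-C1 drops to a single bond. At the transition state the labelled atoms bear 0.17 e more charge, signs aside, than at the reactant end of the path. Of every 100 steps computed alike whose labelled atoms bear over 0.10 e more charge, signs aside, at the transition state, acetonitrile in the conductor-like model lowers the barrier in 64, leaves it about the same in 20 and raises it in 16: this step is one of the 64 with the lower barrier; in SMD acetonitrile lowers this step's barrier.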